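Hand a chemist this step on paper and the drawing is all there is to go on. The forecaster had the structures, the bonds that change, the level and the medium. It had no energy, no distance and no charge from the calculation.

The reaction as drawn is `[NH:7]=[CH2:3].C[CH2:4][N:1](CN)[NH2:2]>>C[CH2:4][CH2:3][NH2:7].[H]/[N:2]=[N:1]/CN`. Partner A is `C[CH2:4][N:1]([NH2:2])CN`, which bears N1, N2, C4 and H2, and partner B is `[CH2:3]=[NH:7]`, which bears C3 and N7. In partner A, N1 carries the ethyl group through C4, the aminomethyl group and N2, and N2 is a terminal nitrogen that holds H2. Partner B is a bare carbon-nitrogen double bond, C3-N7. Two bonds form, C3-C4 and N7-H2, and two break, N1-C4 and N2-H2. C3-N7 drops to a single bond and N1-N2 rises to a double bond. The right-hand side holds propylamine, with C3 now joined to C4, and a diazene that keeps the aminomethyl group on N1. Counting round the reacting atoms gives a ring of six: N1, N2, H2, N7, C3 and C4.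

The forecaster pictured H2 moving from N2 to N7 and C4 passing from N1 to C3 in one closed loop. It reasoned that an alkyl carbon forced round a cyclic array would make a poorly conjugated loop. A saturated carbon-nitrogen bond has to break on that route, and the forecaster judged the barrier to be higher for that reason than for a simple hydrogen-transfer ene reaction. The forecaster thought the weak nitrogen-hydrogen bond would let H2 move easily, so N7-H2 should be well developed at the saddle point. It expected C3-C4 to be only partly made and N1-C4 to be stretched to match. The forecaster concluded that heavy-atom bonds developed to a like degree would put the transition state central on the path.

Now the energies. Barriers are counted from the separated molecules; unless something else is named they are given in electronic energy, in the gas phase, at ωB97M-V/def2-TZVP//B3LYP-D3(BJ)/def2-SVP. The overall balance of the step comes to a -7.6 kcal/mol reaction energy in electronic energy between the separate, relaxed molecules of the two sides at ωB97M-V/def2-TZVP//B3LYP-D3(BJ)/def2-SVP in the gas phase. For the climb itself, the computed path has an 83.0 kcal/mol barrier in electronic energy above the separated molecules at ωB97M-V/def2-TZVP//B3LYP-D3(BJ)/def2-SVP in the gas phase. The blind forecast of 41.0 kcal/mol for the barrier in electronic energy above the separated molecules at ωB97M-V/def2-TZVP//B3LYP-D3(BJ)/def2-SVP in the gas phase was 42.0 kcal/mol too low.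

The saddle point carries a single imaginary frequency of 1153i cm-1, and the path runs in one stage. In that mode the motion belongs to the hydrogen: N7-H2 makes up 56% of the stretching of the four forming and breaking bonds in the imaginary mode, and N2-H2 makes up 42% of the stretching of the four forming and breaking bonds in the imaginary mode. Also, along the path N2-H2 and N7-H2 change together.

Take the new carbon-carbon bond, with C3-C4 measuring 2.30 Å at the transition state. The forecast of 2.20 Å for C3-C4 was 0.10 Å too short, which counts as a hit. The new bond to hydrogen comes in with N7-H2 measuring 1.36 Å. The forecast of 1.30 Å for N7-H2 was 0.06 Å too short, which counts as a hit. The finished bonds come to C3-C4 measuring 1.54 Å at the product end of the path and N7-H2 measuring 1.02 Å. On the breaking side, the bond to the ethyl carbon goes from N1-C4 measuring 1.46 Å at the reactant end of the path to N1-C4 measuring 2.32 Å at the transition state. The old bond to the hydrogen goes from N2-H2 measuring 1.03 Å at the reactant end of the path to N2-H2 measuring 1.20 Å at the transition state.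

Now the bond orders. The bond orders are of Wiberg's kind, in the IAO basis and the charges are IAO charges, at B3LYP-D3(BJ)/def2-SVP. N1-C4 stands at 65% of its change in bond order at the transition state, and N1-C4 is further along than C3-C4 at the transition state. C3-C4, N7-H2 and N2-H2 are about equally far along at the transition state. Charge moves as well: partner A has given up 0.10 e of charge at the transition state, and partner B has taken up 0.10 e of charge at the transition state. On average the four forming and breaking bonds stand at 46% of their change in bond order at the transition state. The blind forecast that the transition state would be central holds: the saddle point is central.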